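`FC(F)(F)c1cccc[c:6]1[N+:2]#[C-:9]`

I start with what is drawn. C6 is a carbon of a benzene ring, and it carries N2, which is triply bonded to the terminal carbon C9. The ring carbon next to C6 carries a trifluoromethyl group. Here is the whole step: `FC(F)(F)c1cccc[c:6]1[N+:2]#[C-:9]>>FC(F)(F)c1cccc[c:6]1[C:9]#[N:2]`. I read the change off the two sides: C6-C9 forms and C6-N2 breaks. N2 and C9 stay joined on both sides. The step drawn here, read from left to right, is a rearrangement of an isocyanide to a nitrile.

Before any number, I turn to what a forecaster expected from these structures alone. The forecaster reasoned that a divalent terminal carbon should make the isocyanide the less stable end. It thought that the ring should conjugate with either end, which should leave the driving force intact. The forecaster pictured the ring partly detaching from N2 while only weakly bonded to C9. It reasoned that this should fix the height of the barrier. The forecaster expected the trifluoromethyl group to make C6 a poorer donor toward C9. It judged that the effects of that group should nearly cancel.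

Now I need an energy. Unless something else is named, an energy here is an electronic energy at ωB97M-V/def2-TZVP on geometries from B3LYP-D3(BJ)/def2-SVP in the gas phase, and a barrier is counted from the reactant at its lowest located minimum. I begin with the bare saddle point, where the calculation gives a barrier of 37.8 kcal/mol in electronic energy above the reactant at its lowest located minimum at ωB97M-V/def2-TZVP//B3LYP-D3(BJ)/def2-SVP in the gas phase. On the height of that climb, the blind forecast of 37.0 kcal/mol for the barrier in electronic energy above the reactant at its lowest located minimum at ωB97M-V/def2-TZVP//B3LYP-D3(BJ)/def2-SVP in the gas phase came out 0.8 kcal/mol too low, which counts as a hit.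

I go through the kinds of energy one at a time. Zero-point energy comes first, and the calculation has a barrier of 36.3 kcal/mol in electronic energy with zero-point energy above the reactant at its lowest located minimum at ωB97M-V/def2-TZVP//B3LYP-D3(BJ)/def2-SVP in the gas phase. Enthalpy is my next stop, with a barrier of 36.1 kcal/mol in enthalpy above the reactant at its lowest located minimum at ωB97M-V/def2-TZVP//B3LYP-D3(BJ)/def2-SVP in the gas phase. Free energy comes next, and here I find a barrier of 36.5 kcal/mol in free energy (harmonic, 1 atm) above the reactant at its lowest located minimum at ωB97M-V/def2-TZVP//B3LYP-D3(BJ)/def2-SVP in the gas phase.

The low modes need a word. The treatment after Grimme gives each vibration an entropy between that of a harmonic oscillator and that of a free rotor, the softer the vibration the closer to the rotor, while zero-point energy and enthalpy stay harmonic. With that treatment I write down a barrier of 36.5 kcal/mol in free energy (low modes after Grimme, 1 atm) above the reactant at its lowest located minimum at ωB97M-V/def2-TZVP//B3LYP-D3(BJ)/def2-SVP in the gas phase.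

Then I change the standard state. The harmonic treatment now stands at a barrier of 36.5 kcal/mol in free energy (harmonic, 1 M) above the reactant at its lowest located minimum at ωB97M-V/def2-TZVP//B3LYP-D3(BJ)/def2-SVP in the gas phase. The Grimme treatment gives me a barrier of 36.5 kcal/mol in free energy (low modes after Grimme, 1 M) above the reactant at its lowest located minimum at ωB97M-V/def2-TZVP//B3LYP-D3(BJ)/def2-SVP in the gas phase.

That settles the climb, and I move on to where the step leads. I note a reaction energy in electronic energy between the minima at the two ends of the path at B3LYP-D3(BJ)/def2-SVP in the gas phase that comes to -18.9 kcal/mol. The path ends with a reaction energy in electronic energy between the minima at the two ends of the path at ωB97M-V/def2-TZVP//B3LYP-D3(BJ)/def2-SVP in the gas phase that comes to -19.3 kcal/mol. I also record a reaction energy in electronic energy between the separate, relaxed molecules of the two sides at ωB97M-V/def2-TZVP//B3LYP-D3(BJ)/def2-SVP in the gas phase that comes to -19.3 kcal/mol. The blind forecast of -21.0 kcal/mol for the reaction energy in electronic energy between the separate, relaxed molecules of the two sides at ωB97M-V/def2-TZVP//B3LYP-D3(BJ)/def2-SVP in the gas phase came out 1.7 kcal/mol too low, which counts as a hit.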